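The bonds to make and break, named by their atom labels, come straight off the drawing: `C=CC[N+:7](=[CH2:1])[O-:3].COC(=O)O[CH:9]=[CH2:4]>>C=CC[N:7]1[CH2:1][C@@H:9](OC(=O)OC)[CH2:4][O:3]1`. The step drawn here, read from left to right, is a 1,3-dipolar cycloaddition of a nitrone to an alkene. Two bonds have to be made, C1-C9 and O3-C4. No bond breaks outright; the double bonds C1-N7 and C9-C4 each drop to a single bond. On the left stands the nitrone, `C=CC[N+:7](=[CH2:1])[O-:3]`. Its nitrogen, N7, carries a formal plus charge and three groups: the methylene carbon C1 on a double bond, the oxygen O3 with a formal minus charge on a single bond, and an allyl group. Beside it stands the alkene, `[CH2:4]=[CH:9]OC(=O)OC`. Its C4 is a bare methylene end, and its C9 carries one hydrogen and the methoxycarbonyloxy group. On the right is one neutral molecule, `C=CC[N:7]1[CH2:1][C@@H:9](OC(=O)OC)[CH2:4][O:3]1`, with a five-membered ring that runs N7, C1, C9, C4, O3 and back to N7. The new bonds pair the methylene carbon C1 with the substituted alkene carbon C9, and O3 with the methylene end C4. Both formal charges are gone on the product side, and C9 is now a stereocentre in the ring, still bearing the methoxycarbonyloxy group. One set of geometries, optimised at B3LYP-D3(BJ)/def2-SVP, serves both levels; the comparison is of electronic energies in the gas phase; by reaction energy is meant the difference between the separate, relaxed molecules of the two sides. This step's reaction energy is -35.1 kcal/mol at M06-2X/def2-TZVP and -36.5 kcal/mol at ωB97M-V/def2-TZVP; the shift is -1.4 kcal/mol. For this class (482 counted steps), the shift has its median at -1.6 kcal/mol; -2.5 kcal/mol to -0.8 kcal/mol holds eight of ten; among those counted, this step lies inside that span. For a further step of this class, the reaction energy at ωB97M-V/def2-TZVP is estimated as the one at M06-2X/def2-TZVP less 1.6 kcal/mol; 0.9 kcal/mol is the margin, that span's farthest reach from its median; the margin is on the shift between the two levels alone, not on how accurate either level is. Worked on this step, -35.1 kcal/mol less 1.6 kcal/mol makes -36.7 kcal/mol; at ωB97M-V/def2-TZVP the calculation gives -36.5 kcal/mol; the difference, 0.2 kcal/mol, is inside the margin.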